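In the reaction as drawn, `O=[c:5]1[o:1][n:3][c:7](-[c:6]2ccccc2Cl)[o:9]1>>O=[C:5]=[O:1].Clc1cccc[c:6]1[N:3]=[C:7]=[O:9]`, a carbonyl oxygen outside the ring sits on C5, and a chlorophenyl group sits on C7, attached through C6. As drawn, from left to right, this step is a loss of carbon dioxide from a dioxazolone to an isocyanate (the Lossen type). The reactant, `O=[c:5]1[o:1][n:3][c:7](-[c:6]2ccccc2Cl)[o:9]1`, is a five-membered ring of two carbons, two oxygens and one nitrogen. The ring runs from C5 through O1, N3, C7 and O9 back to C5, which gives C5 three oxygen neighbours and places C7 between N3 and O9. The chlorine stands on the ring carbon next to C6. Two molecules stand on the product side. One is carbon dioxide, `O=[C:5]=[O:1]`, in which C5 has O1 and the former carbonyl oxygen as its two neighbours. The other is the aryl isocyanate `[O:9]=[C:7]=[N:3][c:6]1ccccc1Cl`, a chain in which C6 is bonded to N3, N3 to C7 and C7 to O9. The one new bond is C6-N3, which puts the aryl group on nitrogen. Three bonds are gone: C6-C7, N3-O1 and C5-O9. C7-O9 rises to a double bond in the isocyanate, and O1-C5 rises to a double bond in carbon dioxide. Only the level of the energy changes: the geometries are those of B3LYP-D3(BJ)/def2-SVP; the energies are electronic, in the gas phase; reaction energies are differences between the separate, relaxed molecules of the two sides. This step's reaction energy reads -46.0 kcal/mol at B3LYP-D3(BJ)/def2-SVP and -49.7 kcal/mol at B3LYP-D3(BJ)/def2-TZVP: a shift of -3.7 kcal/mol. Within the class, over 256 counted steps, the median shift is -3.9 kcal/mol and eight of ten fall between -4.5 kcal/mol and -3.5 kcal/mol; this step is among those counted and lies inside that span. For a further step of this class, the class's rule gives its reaction energy at B3LYP-D3(BJ)/def2-TZVP as the one at B3LYP-D3(BJ)/def2-SVP less 3.9 kcal/mol, allowing 0.6 kcal/mol, as far as that span reaches from the median; the margin is on the shift between the two levels alone, not on how accurate either level is. For this step the rule yields -46.0 kcal/mol less 3.9 kcal/mol, that is -49.9 kcal/mol; at B3LYP-D3(BJ)/def2-TZVP the calculation gives -49.7 kcal/mol; 0.2 kcal/mol apart, inside the margin.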